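As drawn, `CC(=O)[CH:5]=[N+:2]=[N-:4].COC[CH:3]=[S:9]>>COC[C@@H:3]1[N:4]=[N:2][C@H:5](C(C)=O)[S:9]1` carries an acetyl group and one hydrogen on the diazo carbon C5. C5 is joined to N2, which bears the formal positive charge, and N2 is joined to the terminal atom N4, which bears the formal negative charge. The partner has a methoxymethyl group and one hydrogen on C3, the carbon of the thiocarbonyl group, and S9 is its sulfur atom. As drawn, from left to right, this step is a 1,3-dipolar cycloaddition of a diazo compound to a thiocarbonyl group. Two bonds form: C5-S9 joins the diazo carbon to the sulfur, and N4-C3 joins the terminal nitrogen to the thiocarbonyl carbon. C5-N2 drops to a single bond, and S9-C3 drops to a single bond. The product `COC[C@@H:3]1[N:4]=[N:2][C@H:5](C(C)=O)[S:9]1` has a new five-membered ring and no formal charges. C3 now bears the methoxymethyl group, one hydrogen, S9 and N4; C5 bears the acetyl group, one hydrogen, N2 and S9. Both carbons are stereocentres, each with the configuration drawn. Electronic energies in the gas phase, barriers from the separated molecules; both levels on geometries from B3LYP-D3(BJ)/def2-SVP. 11.8 kcal/mol at B3LYP/def2-SVP, 3.3 kcal/mol at B3LYP-D3(BJ)/def2-SVP: this step's barrier moves by -8.5 kcal/mol between the two. Computed alike, 47 steps of its class show a median move of -8.4 kcal/mol; the middle eight tenths reach from -9.3 kcal/mol to -6.8 kcal/mol: this step lies inside that span. The barrier at B3LYP-D3(BJ)/def2-SVP of a next step computed alike is estimated by its barrier at B3LYP/def2-SVP with the class's median added, give or take 1.6 kcal/mol: eight of ten or more of the counted steps lay inside. With nothing added this step's barriers at B3LYP/def2-SVP and at B3LYP-D3(BJ)/def2-SVP lie 8.5 kcal/mol apart; the sum with the median, 3.4 kcal/mol, is 0.1 kcal/mol off, within the allowance. This step is itself among the 47 steps counted.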